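Two new bonds have to be made in `C[C:3](C)=[N+:1]=[N-:9].C[C:7](C1CCC1)=[CH2:6]>>C[C:3]1(C)[N:1]=[N:9][C@@:7](C)(C2CCC2)[CH2:6]1`: C3-C6 and N9-C7. C6-C7 drops to a single bond, and C3-N1 drops to a single bond too.

As drawn, from left to right, this step is a 1,3-dipolar cycloaddition of a diazo compound to an alkene.

Start with what is on the page. In the diazo compound `C[C:3](C)=[N+:1]=[N-:9]`, C3 carries two methyl groups and is joined through N1 to the end nitrogen N9, with a formal plus charge on N1 and a formal minus charge on N9. In the alkene `[CH2:6]=[C:7](C)C1CCC1`, C6 is the methylene end, and C7 carries a methyl group and a cyclobutane ring, a ring of four carbons. Each of the two new bonds joins one end of the diazo unit to one end of the alkene. As drawn, the diazo carbon goes to the methylene end and the end nitrogen goes to the substituted alkene carbon. The product `C[C:3]1(C)[CH2:6][C@:7](C)(C2CCC2)[N:9]=[N:1]1` holds a ring of five atoms: C3, N1, N9, C7 and C6. In it, N1 and N9 stand joined by a double bond and the formal charges are gone. C3 keeps its two methyl groups, and C7 bears four neighbours: the methyl group, the cyclobutane ring, C6 and N9.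

Numbers come next, and they need their terms. Energies are given in electronic energy at B3LYP-D3(BJ)/def2-SVP in the gas phase and a barrier is counted from the complex of the two partners, unless something else is named. Here by bond order is meant the Wiberg bond order in the IAO basis, by charge the IAO charge.

Look at the pairs that have to join, C3 with C6 and N9 with C7: once 3% of the stretch of the path in which the bonds change lies behind, the electronic energy at B3LYP-D3(BJ)/def2-SVP in the gas phase has come to 9.1 kcal/mol above the complex of the two partners; C3-C6 measures 2.64 Å (bond order 0.06), N9-C7 measures 2.62 Å (0.05).

How high is the top of the climb from the complex of the two partners? The calculation gives a barrier of 16.2 kcal/mol above the complex of the two partners, in electronic energy at B3LYP-D3(BJ)/def2-SVP in the gas phase. Beside it stands a barrier of 17.9 kcal/mol above the complex of the two partners, in electronic energy at ωB97M-V/def2-TZVP//B3LYP-D3(BJ)/def2-SVP in the gas phase.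

Where on the way does the transition state lie? The transition state comes at 35% of the stretch of the path in which the bonds change. Judged by how far the bond changes have come at the transition state, 30% on average (under 40% early, over 60% late), the transition state is early; the per cent of the stretch says where it lies on the way, which is another measure. Along the path the bonds change in one stage.

Take C3-C6 and N9-C7 again: once 99% of the stretch of the path in which the bonds change lies behind, the electronic energy at B3LYP-D3(BJ)/def2-SVP in the gas phase has come to 22.9 kcal/mol below the complex of the two partners; C3-C6 measures 1.59 Å (bond order 0.96), N9-C7 measures 1.65 Å (0.86).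

From the point at 99% of that stretch the energy has 7.1 kcal/mol yet to fall to the minimum at the product end of the path. The step as a whole has a reaction energy of -30.0 kcal/mol between the minima at the two ends of the path, in electronic energy at B3LYP-D3(BJ)/def2-SVP in the gas phase. B3LYP-D3(BJ)/def2-SVP puts this step's reaction energy too high: on the same geometries ωB97M-V/def2-TZVP gives -39.0 kcal/mol.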